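`Br[C:1]#[N+:8][O-:4].CN(c1ccccc1)[C:6]#[N:7]`

The ring in which the bonds change has five atoms, C1, N8, O4, C6 and N7, and it closes in the reaction `Br[C:1]#[N+:8][O-:4].CN(c1ccccc1)[C:6]#[N:7]>>CN(c1ccccc1)[c:6]1[o:4][n:8][c:1](Br)[n:7]1`. As drawn, from left to right, this step is a 1,3-dipolar cycloaddition of a nitrile oxide to a cyano group. Partner A is `[O-:4][N+:8]#[C:1]Br`, which bears C1, O4 and N8, and partner B is `CN([C:6]#[N:7])c1ccccc1`, which bears C6 and N7. As drawn, partner A carries a bromine on C1, a formal positive charge on N8 and a formal negative charge on O4. Partner B carries, on C6, a nitrogen with a methyl and a phenyl group. Each partner brings a carbon-nitrogen triple bond to the ring. Two bonds form, C1-N7 and O4-C6. How long are these two bonds at the transition state, and does the path pass through an intermediate? The transition state has lengths of 2.04 Å for C1-N7 and 2.42 Å for O4-C6 at the transition state. The product has a C1-N7 distance of 1.36 Å at the product end of the path and an O4-C6 distance of 1.35 Å. The path runs in one stage. For the bonding, bond orders are Wiberg bond orders in the IAO basis and charges are IAO charges, at B3LYP-D3(BJ)/def2-SVP. How far has each new bond come at the saddle point? C1-N7 has made 24% of its change in bond order at the transition state, and O4-C6 has made 14% of its change in bond order. Along the path O4-C6 lags behind C1-N7. The bonds already present in the ring show a C1-N8 bond order of 2.09 at the transition state, an N7-C6 bond order of 2.48 and an N8-O4 bond order of 1.35. The two forming bonds have made 19% of their change in bond order on average, and the saddle point is early. Which partner gives electrons? Partner B has given up 0.04 e of charge at the transition state, and partner A has taken up 0.04 e of charge at the transition state. The next question concerns energy, and for this, unless something else is named, barriers are counted from the separated molecules and given in electronic energy, in the gas phase, at ωB97M-V/def2-TZVP//B3LYP-D3(BJ)/def2-SVP. What does it cost to bend each partner into its shape at the saddle point? The electronic distortion energy of partner B at B3LYP-D3(BJ)/def2-SVP in the gas phase, 4.1 kcal/mol, is smaller than that of partner A, 16.7 kcal/mol. Against this cost stands an electronic interaction energy of -13.2 kcal/mol between the two distorted partners at the transition state at B3LYP-D3(BJ)/def2-SVP in the gas phase. How high is the barrier? The calculation gives a barrier that comes to 11.5 kcal/mol in electronic energy above the separated molecules at ωB97M-V/def2-TZVP//B3LYP-D3(BJ)/def2-SVP in the gas phase. Where does the step end? The computed step closes with a -72.0 kcal/mol reaction energy in electronic energy between the separate, relaxed molecules of the two sides at ωB97M-V/def2-TZVP//B3LYP-D3(BJ)/def2-SVP in the gas phase.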